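Student: How high is the barrier when these two molecules close to the ring, and what does the transition state look like?

Let me begin with a forecaster who was given the drawn structures, the list of bonds that change, the method and the medium, and who saw no computed number at all. The reaction is `CO/[CH:5]=[CH:3]/[CH:8]=[CH:1]/C.C[CH:4]=[O:6]>>CO[C@@H:5]1[CH:3]=[CH:8][C@H:1](C)[O:6][C@H:4]1C`. To fix the names, partner A is `C/[CH:1]=[CH:8]/[CH:3]=[CH:5]/OC`, which bears C1, C3, C5 and C8, and partner B is `C[CH:4]=[O:6]`, which bears C4 and O6. From the drawing alone one reads that C5 carries the methoxy group and C1 a methyl group, that C4 is the carbonyl carbon with its own methyl group, and that O6 is the carbonyl oxygen. C5-C4 forms and C1-O6 forms, so a six-membered ring with one oxygen atom closes. In the drawing C3-C8 rises to a double bond, while C5-C3, C8-C1 and C4-O6 each drop to a single bond.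

Now the reasoning from those structures. The forecaster reasoned that the methoxy group pushes electron density toward the far end of the four-carbon chain. It reasoned that the natural pairing would join that far end to the carbonyl carbon, whereas here the far end goes to oxygen. The forecaster concluded that the usual stabilisation of a well paired addition would largely be missing. It also expected the substituents on both chain ends and on the aldehyde to get in each other's way at both new bonds. The forecaster argued that joining two free molecules without a catalyst should cost much in free energy, so it expected a high barrier. On geometry, the forecaster thought that the two new bonds should be about equally advanced. The carbon-oxygen contact was expected to be the shorter of the two, and the carbon-carbon contact was expected to be the longer. The forecaster judged that the saddle point should lie roughly midway between the two sides.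

Then the calculation, geometry to begin with. The transition state is exo, and its reacting atoms form a ring of six. The optimised saddle point has C5-C4 at 2.06 Å at the transition state. For this carbon-carbon contact, the forecast of 2.20 Å for C5-C4 came out 0.14 Å too long, which counts as a hit. The other contact appears as C1-O6 at 1.95 Å. The forecast of 2.00 Å for C1-O6 came out 0.05 Å too long, which counts as a hit.

How far have the bonds come at that point? A word on terms is needed: by bond order is meant the Wiberg bond order in the IAO basis, by charge the IAO charge, at B3LYP-D3(BJ)/def2-SVP. In these terms C5-C4 stands at 47% of its change in bond order at the transition state, and C1-O6 stands at 42% of its change in bond order. Over the pair, the two forming bonds have made 44% of their change in bond order on average. On the position of the saddle point along the path, the blind forecast that the transition state would be central holds: the saddle point is central.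

That leaves your question about the height. The convention for energies is this: unless something else is named, an energy here is a free energy (low modes after Grimme, 1 M) at ωB97M-V/def2-TZVP on geometries from B3LYP-D3(BJ)/def2-SVP in the gas phase, and a barrier is counted from the separated molecules. The calculation arrives at a barrier in free energy (low modes after Grimme, 1 M) above the separated molecules at ωB97M-V/def2-TZVP//B3LYP-D3(BJ)/def2-SVP in the gas phase that comes to 42.1 kcal/mol. Set against that number, the blind forecast of 33.0 kcal/mol for the barrier in free energy (low modes after Grimme, 1 M) above the separated molecules at ωB97M-V/def2-TZVP//B3LYP-D3(BJ)/def2-SVP in the gas phase came out 9.1 kcal/mol too low.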